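What barrier, which lengths of the forming bonds and which position of the transition state along the path belong to the step `CC(=O)[N-:6][N+:4](C)=[CH2:7].C[C:3]#[C:2]C(F)F>>CC(=O)[N:6]1[N:4](C)[CH2:7][C:3](C)=[C:2]1C(F)F`?

On seeing the structures, the forecaster thought that the triple bond would be only weakly activated. As drawn, from left to right, this step is a 1,3-dipolar cycloaddition of an azomethine imine to an alkyne. Partner A is `[CH2:7]=[N+:4](C)[N-:6]C(C)=O`, which bears N4, N6 and C7, and partner B is `C[C:3]#[C:2]C(F)F`, which bears C2 and C3. In partner A, N6 carries the acetyl group and the formal negative charge, N4 carries a methyl group and the formal positive charge, and C7 is the methylene end. In partner B, C2 carries the difluoromethyl group and C3 carries a methyl group. The product as drawn holds a five-membered ring. Its new bonds are C7-C3 and N6-C2, C7-N4 drops to a single bond, and C3-C2 goes from a triple bond to a double bond.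

The forecaster reasoned that the difluoromethyl group on C2 would lower the empty orbital of the alkyne only somewhat. It reasoned that the same group would polarise the triple bond and give C3 the larger coefficient of that orbital. The forecaster argued that the acetyl group would draw the negative charge of N6 into the carbonyl and dampen the nucleophilicity of that terminus. The forecaster concluded that a stabilised dipole and a modestly activated alkyne should put the barrier somewhat above that of a well-matched pair. It expected C7 to be the most electrophilic site of the dipole. The forecaster reasoned that C7-C3 should therefore be the shorter of the forming bonds at the transition state. It expected N6-C2 to trail, with a deactivated nitrogen closing onto the carbon that bears the difluoromethyl group. The forecaster judged that the ring should be only partly closed at the transition state and that both forming bonds should still be long. It concluded that the transition state should stand at a central position along the path, even for a strongly exothermic step.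

Now the frontier orbitals. Partner A comes with the HOMO of partner A at -6.0 eV at B3LYP-D3(BJ)/def2-SVP and the LUMO of partner A at -1.7 eV at B3LYP-D3(BJ)/def2-SVP. Partner B comes with the HOMO of partner B at -7.8 eV at B3LYP-D3(BJ)/def2-SVP and the LUMO of partner B at 0.2 eV at B3LYP-D3(BJ)/def2-SVP. The two crossings between the partners show a gap of 6.3 eV from the HOMO of partner A to the LUMO of partner B at B3LYP-D3(BJ)/def2-SVP and a gap of 6.1 eV from the HOMO of partner B to the LUMO of partner A at B3LYP-D3(BJ)/def2-SVP.

Next come the energies. Unless something else is named, barriers are counted from the complex of the two partners and given in electronic energy, in the gas phase, at ωB97M-V/def2-TZVP//B3LYP-D3(BJ)/def2-SVP. For the step as a whole, the calculation gives a reaction energy of -54.6 kcal/mol between the minima at the two ends of the path, in electronic energy at ωB97M-V/def2-TZVP//B3LYP-D3(BJ)/def2-SVP in the gas phase. The climb to the transition state comes out as a barrier of 14.5 kcal/mol above the complex of the two partners, in electronic energy at ωB97M-V/def2-TZVP//B3LYP-D3(BJ)/def2-SVP in the gas phase. The blind forecast of 19.0 kcal/mol for the barrier in electronic energy above the complex of the two partners at ωB97M-V/def2-TZVP//B3LYP-D3(BJ)/def2-SVP in the gas phase turned out 4.5 kcal/mol too high.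

The forming bonds are the next question. The optimised structure of the transition state has C7-C3 measuring 2.20 Å at the transition state. The forecast of 2.25 Å for C7-C3 turned out 0.05 Å too long, which counts as a hit. For the bond that joins nitrogen to carbon, the computed saddle point has N6-C2 measuring 2.34 Å. The forecast of 2.45 Å for N6-C2 turned out 0.11 Å too long, which counts as a hit. The product has C7-C3 measuring 1.52 Å at the product end of the path and N6-C2 measuring 1.42 Å.

By bond order is meant the Wiberg bond order in the IAO basis, by charge the IAO charge, at B3LYP-D3(BJ)/def2-SVP. How far have the bonds come at the transition state? The computed structure has a C7-C3 bond order of 0.31 at the transition state and an N6-C2 bond order of 0.23. Alongside them stand a C7-N4 bond order of 1.43 and a C3-C2 bond order of 2.46. Between the partners, partner A has given up 0.06 e of charge at the transition state, and partner B has taken up 0.06 e of charge at the transition state. On the scale of the whole path, C7-C3 stands at 31% of its change in bond order at the transition state, and N6-C2 stands at 22% of its change in bond order. The two forming bonds have made 27% of their change in bond order on average. As to the position of the transition state on the path, the blind forecast that the transition state would be central does not hold: the transition state is early.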